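Begin at the reactant end of the path, with `COc1ccc([C:2]2=[CH:3][CH2:4][O:9][S@:8](=O)[CH2:1]2)cc1`, and trust only what can be read off it. It holds a ring of six atoms, and the way round runs C1, C2, C3, C4, O9, S8 and back to C1. C2 and C3 share the one double bond of that ring. C2 also carries the aryl ring, with its methoxy group opposite the point of attachment. C1 and C4 are methylene carbons, C1 bound to S8 and C4 bound to O9. S8 bears a second oxygen outside the ring and is a stereocentre. The reaction in full is `COc1ccc([C:2]2=[CH:3][CH2:4][O:9][S@:8](=O)[CH2:1]2)cc1>>COc1ccc([C:2]([CH:3]=[CH2:4])=[CH2:1])cc1.O=[S:8]=[O:9]`.

As drawn, from left to right, this step is a retro-hetero-Diels-Alder loss of sulfur dioxide from a sultine to a diene.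

Now count what the drawing demands. Two bonds break, C1-S8 and C4-O9. That takes the ring apart and leaves S8 with O9 and its other oxygen in `O=[S:8]=[O:9]`, while the four carbons C1, C2, C3 and C4 stay joined as a chain in `[CH2:4]=[CH:3][C:2](=[CH2:1])c1ccc(OC)cc1`. C1-C2 rises to a double bond, C3-C4 rises to a double bond, and C2-C3 drops to a single bond. O9-S8 rises to a double bond. The aryl ring stays on C2 on both sides of the drawing.

Energies and bond lengths lie outside the drawing, and the terms on which they are counted come first. Barriers are counted from the minimum at the reactant end of the path; unless something else is named they are given in electronic energy, in the gas phase, at B3LYP-D3(BJ)/def2-SVP. Charges are IAO charges and bond orders are Wiberg bond orders in the IAO basis. The path runs in one stage.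

Where, then, does the transition state lie? The transition state lies at 52% of the stretch of the path in which the bonds change, and judged by how far the bond changes have come, the transition state is central.

How high does it stand, and how high at a second level? The calculation finds a barrier of 18.3 kcal/mol in electronic energy above the minimum at the reactant end of the path at B3LYP-D3(BJ)/def2-SVP in the gas phase. Beside it stands a barrier of 22.4 kcal/mol in electronic energy above the minimum at the reactant end of the path at ωB97M-V/def2-TZVP//B3LYP-D3(BJ)/def2-SVP in the gas phase.

What have C1-S8 and C4-O9 become right beside the transition state? 51% into the stretch of the path in which the bonds change, the electronic energy at B3LYP-D3(BJ)/def2-SVP in the gas phase stands at 18.4 kcal/mol above the minimum at the reactant end of the path; C1-S8 is 2.17 Å long (bond order 0.49), C4-O9 is 2.00 Å long (0.38).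

S8 keeps O9 on both sides of the drawing, and C1-S8 and C4-O9 are the two links that tie the sulfur unit to the carbon chain. How much of C1-S8 and C4-O9 is left further along the path? 96% into that stretch the energy stands at 11.1 kcal/mol; C1-S8 is 2.58 Å long (bond order 0.16), C4-O9 is 2.57 Å long (0.06).

At 96% of that stretch the path is not yet at its end: the energy there lies 2.0 kcal/mol above the minimum at the product end of the path. The calculation gives a reaction energy of 9.1 kcal/mol in electronic energy between the minima at the two ends of the path at B3LYP-D3(BJ)/def2-SVP in the gas phase.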